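I look at the bonds that have to change in `N(Cc1c(OCC(C)C)cccc1)C(=O)c1n(C)[c:3](c2c1CC(CC2)(C)C)[Cl:4].[c:6]1([O-:5])ccc(cc1)F>>C1Cc2c(c(n([c:3]2[O:5][c:6]2ccc(F)cc2)C)C(=O)NCc2c(cccc2)OCC(C)C)CC1(C)C.[Cl-:4]`: C3-O5 forms, C3-Cl4 breaks. The step is an attack of an anion on a halogen-bearing aromatic carbon. I read the structures. The substrate holds a five-membered ring with a nitrogen that bears a methyl group. C3 stands in that ring, bonded to that nitrogen, and bears Cl4. The 4-fluorophenoxide brings O5, which carries the negative charge and is bonded to C6. In the products O5 joins C3 to C6 and Cl4 is a chloride ion.

How high is the barrier of this step? Which kind of energy do I quote? From where do I count it? I fix the convention before any number: the zero is the isolated molecules, in gas-phase electronic energy, where nothing else is named. Both energies and geometries were computed with a neural network potential named OrbMol v2.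

I take the bare electronic energy. The computation shows a 2.5 kcal/mol barrier above the isolated molecules, in electronic energy. Now I step to free energy. In the treatment of low modes after Grimme, each vibration's entropy lies between that of a harmonic oscillator and that of a free rotor, the softer vibration standing closer to the rotor, while zero-point energy and enthalpy stay harmonic. Next comes the shift: the barrier from the separated molecules rises by 14.3 kcal/mol once free energy (1 atm, 298 K, low modes after Grimme) takes the place of electronic energy. The saddle point then stands at a 16.8 kcal/mol barrier above the separated molecules, in free energy. The path started from a single starting conformer.

Now the zero of the count. The substrate and the 4-fluorophenoxide can also be taken as one bound pair, and that pair offers a second zero. Counted that way, I get a 25.2 kcal/mol barrier above the complex of both partners, in electronic energy. From the partners' complex the electronic barrier is 22.7 kcal/mol higher than from the separate molecules. I also note a 24.1 kcal/mol barrier above the complex of both partners, in free energy.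

Where does the step lead? The step shows a reaction energy that comes to -7.2 kcal/mol between the minima at either end, where the products remain together as one complex (a count from the complex of the reactants, not from the separate molecules), in electronic energy. The potential mimics ωB97M-V with def2-TZVPD. To agree with DFT on steps of this kind, the energy of the saddle point was lowered by three tenths of a kcal/mol.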